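`COC[CH2:4][OH:7].C[CH:5]=[O:8]`

A methoxymethyl group sits on the alcohol carbon C4 and a methyl group sits on the carbonyl carbon C5 in the reaction as drawn, `COC[CH2:4][OH:7].C[CH:5]=[O:8]>>COC[CH:4]=[O:7].C[CH2:5][OH:8]`. The step drawn here, read from left to right, is an uncatalysed transfer of two hydrogens from an alcohol to a carbonyl group.

What is each molecule on the left? The alcohol is a short chain: a methyl group on an ether oxygen, a methylene carbon, then C4. C4 bears O7, two hydrogens and that methylene carbon, and O7 bears H7. Of the two hydrogens on C4, the one that moves is called H4 and the other has no name. The second molecule is acetaldehyde. Its carbon C5 bears a methyl group and one hydrogen, and it is joined to O8 by a double bond. Neither molecule holds a ring.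

Which atoms take part? The labels mark C4 and O7 in the alcohol, and C5 and O8 in acetaldehyde; H4 and H7 also take part. The ether oxygen, the methylene carbon and the methyl groups carry no label, and none of their bonds changes.

Which bonds break and which form? Two bonds break: H4-C4 and O7-H7. Two bonds form: H4-C5 and H7-O8. H4 is bonded to carbon on both sides of the arrow, and H7 is bonded to oxygen on both sides. C4-O7 rises to a double bond, and C5-O8 drops to a single bond.

What is new on the right? C4 is now an aldehyde carbon, bearing the methoxymethyl group, its unnamed hydrogen and a double bond to O7: this molecule is methoxyacetaldehyde. C5 is now an alcohol carbon, bearing the methyl group, two hydrogens and O8, with the former H7 on O8: this molecule is ethanol. Each side of the arrow holds one alcohol and one aldehyde.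

In this class two molecules meet at the saddle point; level, geometries and harmonic frequencies: B3LYP-D3(BJ)/def2-SVP; ideal gases, 298.15 K, 1 atm each; barriers count from the separated molecules. Added here are the changes in zero-point energy and thermal enthalpy and the entropy term, which is minus the temperature times the change in entropy. A correction of +8.9 kcal/mol leads from 22.2 kcal/mol in electronic energy to 31.1 kcal/mol in free energy. By itself the entropy term is +12.3 kcal/mol: two molecules that moved freely are one unit at the saddle point, and that motion is now vibration. Over 91 counted reactions of the class: a median of +9.7 kcal/mol, +8.9 kcal/mol to +10.4 kcal/mol for four in five; here it lies at the lower end of that range. For a further reaction of the class: its electronic barrier plus 9.7 kcal/mol, margin 0.8 kcal/mol: enough in at least four of five counted reactions. Here: 31.9 kcal/mol by the sum, 31.1 kcal/mol by the calculation: 0.8 kcal/mol apart, inside the margin. B3LYP-D3(BJ)/def2-SVP puts this step's electronic barrier too low: on the same geometries ωB97M-V/def2-TZVP gives 30.7 kcal/mol.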